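Look for the bonds to be made and broken, named by their atom labels, in `C1C[C:6]([CH:5]=[CH2:8])=[CH:1]C1.COC[CH:2]=[S:4]>>COC[C@@H:2]1[C@@H:1]2CCC[C:6]2=[CH:5][CH2:8][S:4]1`. As drawn, from left to right, this step is a hetero-Diels-Alder reaction of a diene with a thiocarbonyl compound. Which bonds are new on the product side? C1-C2 forms and C8-S4 forms, two new bonds. Which are gone? No pair of atoms comes apart; each of three double bonds gives up one of its two bonds. C1-C6 drops to a single bond, C5-C8 drops to a single bond, and C2-S4 drops to a single bond. C6-C5, a single bond in the diene, rises to a double bond. Now, what do you have on the left? The diene `[CH2:8]=[CH:5][C:6]1=[CH:1]CCC1` is a five-membered carbon ring with C1 and C6 as its doubly bonded pair; C1 bears one hydrogen, and C6 bears the vinyl group made of C5 and the methylene end C8. The thiocarbonyl compound `COC[CH:2]=[S:4]` carries one hydrogen and a methoxymethyl group on C2. And on the right? The product `COC[C@H:2]1[S:4][CH2:8][CH:5]=[C:6]2CCC[C@H:1]21` has a six-membered ring of C2, C1, C6, C5, C8 and S4, fused to the five-membered carbon ring at C1 and C6. C1 and C2 are stereocentres there, each with one hydrogen, and C8 is a methylene group between C5 and S4. By reaction energy is meant the difference between the separate, relaxed molecules of the two sides; the energies are electronic, in the gas phase; the geometries come from B3LYP-D3(BJ)/def2-SVP and stay the same at both levels. The reaction energy of this step is -42.2 kcal/mol at B3LYP-D3(BJ)/def2-SVP, -43.1 kcal/mol at ωB97M-V/def2-TZVP: a shift of -0.9 kcal/mol. For this class (160 counted steps), the median shift is -3.8 kcal/mol, with eight of ten between -5.9 kcal/mol and -1.6 kcal/mol; this step, not one of those counted, lies over that span. For a further step in this class, the estimate of the reaction energy at ωB97M-V/def2-TZVP is the value at B3LYP-D3(BJ)/def2-SVP less 3.8 kcal/mol, usually to within 2.2 kcal/mol, that span's farthest reach from its median; the margin tells how well the one level can stand in for the other in this class, not how accurate either is; a margin of more than half the median (2.2 kcal/mol on 3.8 kcal/mol) leaves the sign of the shift settled in eight cases of ten and its size open between -5.9 kcal/mol and -1.6 kcal/mol: what carries over is which way, not how far. Applied to this step, the rule turns -42.2 kcal/mol into -46.0 kcal/mol (less 3.8 kcal/mol), against -43.1 kcal/mol at ωB97M-V/def2-TZVP, a gap of 2.9 kcal/mol, outside the margin; taken over unchanged, the value at B3LYP-D3(BJ)/def2-SVP would lie 0.9 kcal/mol from the one at ωB97M-V/def2-TZVP: closer than the rule's estimate.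

How often such an estimate holds was counted on some computed cases of the class; for further cases it may hold less often.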